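Question: for the fragmentation `C[CH:7]1[CH2:4][CH:5]2C[CH:3]1[N:9]=[N:1]2>>C1[CH:5]=[N:1][N:9]=[CH:3]1.C[CH:7]=[CH2:4]`, how high is the barrier, and how much does that number move when the level of theory is changed on the same set of optimised structures?

Answer. The reactant `C[CH:7]1[CH2:4][CH:5]2C[CH:3]1[N:9]=[N:1]2` is a bicyclic azo compound. The two bridgehead carbons C3 and C5 each carry one nitrogen of the N9-N1 double bond. They are also linked by an unlabelled methylene bridge and by the two-carbon bridge C7-C4. C7 bears a methyl group and is bonded to C3; C4 is a methylene carbon and is bonded to C5. The products are the five-membered ring `[CH:3]1=[N:9][N:1]=[CH:5]C1` and the alkene `[CH2:4]=[CH:7]C`. To reach them, C3-C7 breaks and C5-C4 breaks, which releases the two-carbon bridge. In the released fragment C7-C4 rises to a double bond. In the remaining ring C5-N1 rises to a double bond, C3-N9 rises to a double bond, and N9-N1 drops to a single bond. At the saddle point the reacting carbon atoms and the unlabelled methylene bridge form a ring of five atoms.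

Two single bonds between carbons are given up and the nitrogen-nitrogen double bond is given up as well. What does this cost, and where do the products lie relative to the reactant? On the convention for the energies, what follows is electronic energy at B3LYP-D3(BJ)/def2-SVP in the gas phase wherever nothing else is named, with each barrier counted from the minimum at the reactant end of the path. For the climb the calculation gives a barrier in electronic energy above the minimum at the reactant end of the path at B3LYP-D3(BJ)/def2-SVP in the gas phase that comes to 43.2 kcal/mol. Across the whole step it gives a reaction energy in electronic energy between the minima at the two ends of the path at B3LYP-D3(BJ)/def2-SVP in the gas phase that comes to 23.0 kcal/mol.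

Now the other levels, each as a single point on these optimised structures. The calculation gives a barrier in electronic energy above the minimum at the reactant end of the path at B3LYP/def2-SVP//B3LYP-D3(BJ)/def2-SVP in the gas phase that comes to 44.0 kcal/mol. It also gives a reaction energy in electronic energy between the minima at the two ends of the path at B3LYP/def2-SVP//B3LYP-D3(BJ)/def2-SVP in the gas phase that comes to 20.1 kcal/mol. Against the level of the geometries, going from B3LYP-D3(BJ)/def2-SVP to B3LYP/def2-SVP//B3LYP-D3(BJ)/def2-SVP, in electronic energy in the gas phase, moves the barrier, counted from the minimum at the reactant end of the path, by 0.8 kcal/mol, which counts as about the same.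

The remaining level changes both the density functional and the basis set. Here the calculation gives a barrier in electronic energy above the minimum at the reactant end of the path at ωB97M-V/def2-TZVP//B3LYP-D3(BJ)/def2-SVP in the gas phase that comes to 50.0 kcal/mol. For the step as a whole it gives a reaction energy in electronic energy between the minima at the two ends of the path at ωB97M-V/def2-TZVP//B3LYP-D3(BJ)/def2-SVP in the gas phase that comes to 26.2 kcal/mol. As for the shift, going from B3LYP-D3(BJ)/def2-SVP to ωB97M-V/def2-TZVP//B3LYP-D3(BJ)/def2-SVP, in electronic energy in the gas phase, raises the barrier, counted from the minimum at the reactant end of the path, by 6.8 kcal/mol.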